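The one bond to be made in `[H]/[N:1]=[C:6](\C)[N:4]=[C:7](C)C>>C[C:7]1(C)[N:4]=[C:6](C)[NH:1]1` is C7-N1, and the three bonds that change their order are C7-N4, C6-N4 and C6-N1. Steps of two public data sets, computed anew, with the same pattern of forming, breaking and order-changing bonds between the same elements make up its class.

The step is an isomerisation within one molecule: reactant and product hold the same atoms, and nothing leaves or arrives. The reactant is an open chain of four atoms, N1, C6, N4 and C7, with two carbon-nitrogen double bonds joined through a single bond. At one end of the chain stands N1, which carries one hydrogen and is doubly bonded to C6. C6 carries one methyl group and is singly bonded to N4. N4 carries neither hydrogen nor any carbon group of its own; its two bonds run to C6 and to C7, and the one to C7 is double. At the other end of the chain stands C7, which carries two methyl groups. The two ends, N1 and C7, are unbonded in the reactant.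

The new bond C7-N1 forms between these two ends and closes the chain. C7-N4 drops to a single bond. C6-N4 rises to a double bond. C6-N1 drops to a single bond. The product holds a four-membered ring of two carbons and two nitrogens, with one double bond in the ring, C6-N4. C7 now has four single bonds, two to its methyl groups and two to ring nitrogens. N1 now has three single bonds, to C6, to C7 and to its hydrogen. At the saddle point the reacting atoms N1, C6, N4 and C7 form a ring of four atoms.

Electronic energies in the gas phase, barriers from the minimum at the reactant end of the path; both levels on geometries from B3LYP-D3(BJ)/def2-SVP. The barrier of this step: 35.0 kcal/mol at B3LYP/def2-SVP; 35.0 kcal/mol at B3LYP-D3(BJ)/def2-SVP; the move, 0.0 kcal/mol. Eight of ten of the 33 steps of its class computed alike show a move between -0.5 kcal/mol and +0.1 kcal/mol, with a median of -0.2 kcal/mol: this step lies inside that span. A small median move, -0.2 kcal/mol: what counts on a next step of this class computed alike is the allowance, 0.3 kcal/mol around the barrier at B3LYP/def2-SVP with the median added: it held in eight of ten or more of these steps. For this step the sum is 34.8 kcal/mol and the barrier at B3LYP-D3(BJ)/def2-SVP 35.0 kcal/mol: 0.2 kcal/mol apart, within the allowance; with nothing added the two barriers lie 0.0 kcal/mol apart; this step is itself among the 33 steps counted.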